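In `c1ccc(-[c:1]2[cH:2][cH:7]o[cH:5]2)cc1.FC(F)(F)[CH:6]=[O:3]>>FC(F)(F)[C@H:6]1[C@@H:5]2O[C@@H:7]([CH:2]=[C:1]2c2ccccc2)[O:3]1`, the phenyl group sits on C1, directly beside the reacting carbon C5, and the trifluoromethyl group sits on the other reacting carbon, C6. C7 and its neighbour C2 each carry a hydrogen and no other group. The step drawn here, read from left to right, is a hetero-Diels-Alder reaction of a diene with a heterodienophile. Partner A is `c1ccc(-[c:1]2[cH:2][cH:7]o[cH:5]2)cc1`, which bears C1, C2, C5 and C7, and partner B is `[O:3]=[CH:6]C(F)(F)F`, which bears O3 and C6.

From the drawing, C5-C6 and C7-O3 are the new bonds. Around them, C5-C1 and C2-C7 each drop to a single bond, C1-C2 rises to a double bond, and C6-O3 drops to a single bond. Do the two new bonds grow at one pace, or does one of them run ahead? Which partner gives up electrons, and what does it cost to bend each partner into shape?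

At the transition state the reacting atoms form a ring of six atoms, endo with trifluoromethyl as the reference group. The optimised structure has lengths of 1.82 Å for C5-C6 and 2.08 Å for C7-O3 at the transition state. The finished ring has C5-C6 measuring 1.57 Å at the product end of the path and C7-O3 measuring 1.46 Å. Here by bond order is meant the Wiberg bond order in the IAO basis, by charge the IAO charge, at B3LYP-D3(BJ)/def2-SVP. Bond by bond, the structure has C5-C6 with a bond order of 0.63 at the transition state and C7-O3 with a bond order of 0.32. C5-C6 stands at 66% of its change in bond order, and C7-O3 stands at 35% of its change in bond order. Along the path C5-C6 changes before C7-O3. The path has a single stage, and the transition state is central.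

Now the energies: the setting, unless another is named: electronic energy, ωB97M-V/def2-TZVP//B3LYP-D3(BJ)/def2-SVP, the gas phase, with a barrier measured from the separated molecules. Which way do the electrons go? The gap from the HOMO of partner B to the LUMO of partner A at B3LYP-D3(BJ)/def2-SVP, 7.5 eV, is larger than the gap from the HOMO of partner A to the LUMO of partner B at B3LYP-D3(BJ)/def2-SVP, 3.8 eV. Partner A has given up 0.37 e of charge at the transition state. The aldehyde oxygen passes from O3 with a charge of -0.33 e at the reactant end of the path to O3 with a charge of -0.49 e at the transition state.

Then the cost of bending. The electronic distortion energy of partner A at B3LYP-D3(BJ)/def2-SVP in the gas phase, 27.9 kcal/mol, is larger than that of partner B, 21.7 kcal/mol. Against that stands an electronic interaction energy of -39.5 kcal/mol between the two distorted partners at the transition state at B3LYP-D3(BJ)/def2-SVP in the gas phase.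

How high is the climb? The calculation arrives at a barrier of 13.3 kcal/mol at ωB97M-V/def2-TZVP//B3LYP-D3(BJ)/def2-SVP in the gas phase, in electronic energy, above the separated molecules. The step ends with a -7.5 kcal/mol reaction energy at ωB97M-V/def2-TZVP//B3LYP-D3(BJ)/def2-SVP in the gas phase, in electronic energy, between the separate, relaxed molecules of the two sides.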